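`[CuH:3]<-1(<-[CH2:2]=[CH:5]1CO/N=C(\C#N)C(=O)NC1CC(C)(ON=1)C)<-[C:1]1N(C=CN1c1c(cc(cc1C)C)C)c1c(cc(C)cc1C)C`

The bonds in question surround one hydrogen, H3, on a copper complex that also holds an alkene, and the whole change is drawn here: `[CuH:3]<-1(<-[CH2:2]=[CH:5]1CO/N=C(\C#N)C(=O)NC1CC(C)(ON=1)C)<-[C:1]1N(C=CN1c1c(cc(cc1C)C)C)c1c(cc(C)cc1C)C>>[Cu:3]([C@H:5](CO/N=C(\C#N)C(=O)NC1=NOC(C1)(C)C)[CH3:2])<-[C:1]1N(C=CN1c1c(cc(cc1C)C)C)c1c(cc(cc1C)C)C`

By the drawing, C2-H3 forms, and Cu3-H3 and Cu3-C2 break. What happens here is the shift of a hydride from copper to the end carbon of a bound alkene. Here H3 is the hydride, C2 is the end carbon of the alkene, and C5 is its inner carbon. At the start Cu3 holds a dimesityl imidazolylidene carbene. C1 is the donor carbon of that ligand, set between two ring nitrogens. Besides C1, Cu3 carries H3 and holds the C2-C5 alkene side-on. C5 carries the side chain, which bears a cyano group and an amide and ends in a ring of carbon, nitrogen and oxygen atoms.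

Read this way, the drawing leaves some matters open. Which way does the hydride add across the alkene? The drawing set the direction of addition, the calculation did not find it, and the direction with Cu3 on C2 is not covered here. Do the cyano group or the ring at the end of the chain offer copper another site? No other reactive group of the molecule was tried. What spin does the complex carry? All three points were treated with paired spins, as a singlet.

The neural network potential OrbMol v2 provided both geometries and energies; OrbMol v2 aims to copy ωB97M-V/def2-TZVPD, and a small network taught at this level on similar steps corrected geometries and energies alike. The shape along the path begins with the atoms around H3. Cu3-H3 goes from 1.56 Å in the first minimum to 1.59 Å in the transition structure. C2-H3 reads 1.61 Å at the transition state. The hold of the metal on the alkene end comes next. In the first minimum Cu3-C2 is 1.99 Å, at the saddle point 1.98 Å. Within the alkene itself, C5-C2 runs from 1.39 Å in the first minimum to 1.45 Å in the transition structure. On the carbene side, at the transition state Cu3-C1 comes to 1.92 Å. In the second minimum Cu3 is bound to C5 and C1, C2 is a methyl carbon bearing the former H3, and the drawing sets the configuration at C5. No bond lengths are given for the end, as too few were checked.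

The energies complete the walk. Numbers mean gas-phase electronic energy, counted from the starting form. The step requires a climb of 11.6 kcal/mol to the saddle point. A single initial conformer stands behind the barrier. The second minimum sits 22.4 kcal/mol below the first. Zero-point energy is missing from the electronic energies, and a hydrogen moves in this step. Only this one step of the cycle was computed.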